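`N#C[C:8]#[N+:6][O-:1].CO[C:3]1=[CH:9]CCC1=O`

Both members use the same dipole, `N#C[C:8]#[N+:6][O-:1]`: a chain of C8, N6 and O1, with a cyano group on C8. The partner is a five-membered ring ketone with one ring double bond, between C3 and C9. C9 carries one hydrogen and is joined to a ring methylene. C3 sits next to the ketone carbon and carries the group that varies: the methoxy member has `CO[C:3]1=[CH:9]CCC1=O`, the methyl member has `C[C:3]1=[CH:9]CCC1=O`. So the change stands directly on a reacting atom. Two bonds form, C8-C9 and O1-C3, and the reacting atoms C8, N6, O1, C3 and C9 close a ring of five atoms. C3 ends up as a ring-fusion carbon bearing the group, the ketone carbon, O1 and C9, as in the products `CO[C@]12ON=C(C#N)[C@H]1CCC2=O` and `C[C@]12ON=C(C#N)[C@H]1CCC2=O`.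

The forecaster worked from the structures alone. The forecaster reasoned that the cyano group would make the dipole electron-poor, with a low-lying empty orbital on C8. Such a dipole should meet a smaller barrier as the alkene partner gets richer in electrons. The forecaster argued that a methoxy group on C3 would donate into the double bond and push density onto C9, the atom C8 should attack. A methyl group at the same spot was expected to be only a weak donor. The forecaster concluded that the methoxy member would have the lower barrier and guessed a figure for the gap.

The level is ωB97M-V/def2-TZVP//B3LYP-D3(BJ)/def2-SVP in the gas phase and the energies are given in electronic energy, unless something else is named; a barrier is counted from the separated molecules. The blind forecast that the methoxy member would have the lower barrier holds: the barrier in electronic energy above the separated molecules at ωB97M-V/def2-TZVP//B3LYP-D3(BJ)/def2-SVP in the gas phase for the methoxy member, 11.1 kcal/mol, is lower than that for the methyl member, 13.7 kcal/mol. On the size of the gap, the blind forecast of 2.0 kcal/mol for the gap by which the methoxy member would lie below the other, both barriers taken in electronic energy above the separated molecules at ωB97M-V/def2-TZVP//B3LYP-D3(BJ)/def2-SVP in the gas phase, came out 0.6 kcal/mol too small, which counts as a hit. In the calculation, the barrier in electronic energy above the separated molecules at ωB97M-V/def2-TZVP//B3LYP-D3(BJ)/def2-SVP in the gas phase of the methoxy member lies 2.6 kcal/mol below that of the methyl member.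

Now to the two transition states, one new bond at a time. Charges are IAO charges and bond orders are Wiberg bond orders in the IAO basis, at B3LYP-D3(BJ)/def2-SVP. The group sits on C3. The bond to look at now is O1-C3. O1-C3 at the transition state of the methyl member, 2.47 Å, is shorter than that bond at the transition state of the methoxy member, 2.66 Å. Then comes C8-C9, the new bond at C9, one atom away from the group. C8-C9 at the transition state of the methyl member, 2.18 Å, is shorter than that bond at the transition state of the methoxy member, 2.23 Å. At the transition state of the methoxy member, C8-C9 is further along than O1-C3. The transition state is early in both members.

Charges next, on the same four atoms. At the atom carrying the group, the charge on C3 at the transition state of the methyl member, 0.00 e, is more negative than that at the transition state of the methoxy member, 0.17 e. At its old double-bond neighbour, the charge on C9 at the transition state of the methyl member, -0.13 e, is more positive than that at the transition state of the methoxy member, -0.16 e. On the dipole side, the charge on O1 at the transition state of the methyl member, -0.25 e, is more positive than that at the transition state of the methoxy member, -0.30 e, and the charge on C8 at the transition state of the methyl member, -0.02 e, and that at the transition state of the methoxy member, -0.01 e, are about the same.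

For the computed end of the step, the reaction energy in electronic energy between the separate, relaxed molecules of the two sides at ωB97M-V/def2-TZVP//B3LYP-D3(BJ)/def2-SVP in the gas phase for the methyl member, -46.8 kcal/mol, is higher than that for the methoxy member, -48.9 kcal/mol. Back at the barriers, the calculation also has it that the barrier in electronic energy above the separated molecules at B3LYP-D3(BJ)/def2-SVP in the gas phase for the methoxy member, 5.2 kcal/mol, is lower than that for the methyl member, 9.7 kcal/mol.

Does the O1-C3 distance at the transition state go along with the barrier in this pair?

In this pair the lower barrier in electronic energy above the separated molecules at ωB97M-V/def2-TZVP//B3LYP-D3(BJ)/def2-SVP in the gas phase goes with the longer O1-C3 distance at the transition state.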